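Start with the alkene, `[CH2:4]=[C:2](C)NC(C)=O`. Its C2 carries a methyl group and an amide nitrogen, and that nitrogen in turn holds one hydrogen and an acetyl group. Its C4 is a bare methylene end with nothing on it but two hydrogens. The other partner, `[CH:5]#[N+:7][CH2-:3]`, is a chain of three heavy atoms: C5 at one end with a single hydrogen, N7 in the middle with the formal plus charge, and C3 at the other end, a methylene carbon with the formal minus charge. Nothing but hydrogen sits on either end of that chain, so all the substitution in this pair stands on the alkene, at C2.

As drawn, from left to right, this step is a 1,3-dipolar cycloaddition of a nitrile ylide to an alkene.

Matching the drawings atom by atom, C5-C4 is one new bond and C3-C2 is the other. C4-C2 drops to a single bond, and C5-N7 drops from a triple to a double bond. The drawn product, `CC(=O)N[C@:2]1(C)[CH2:4][CH:5]=[N:7][CH2:3]1`, is a five-membered ring with one nitrogen in it. In that drawing C2 is a ring carbon with four different neighbours: the methyl group, the amide nitrogen, C3 and C4. N7 and C3 carry no formal charge there, and C5 still has its one hydrogen.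

That leaves the open questions for a chemist with only the drawings on the desk. Where on the path does the transition state lie? How high is it? Does the path run in a single stage? And do the two new bonds change together, or one after the other?

For the numbers that come, energies are given in electronic energy at B3LYP-D3(BJ)/def2-SVP in the gas phase, unless something else is named, and a barrier is counted from the complex of the two partners. The charges are IAO charges and the bond orders are of Wiberg's kind, in the IAO basis.

To begin, look at the atoms of the two new bonds, C5 with C4 and C3 with C2. Along the computed path, at 1% of the stretch of the path in which the bonds change the electronic energy at B3LYP-D3(BJ)/def2-SVP in the gas phase is 9.8 kcal/mol above the complex of the two partners, with C5-C4 at 2.73 Å (bond order 0.06), C3-C2 at 2.85 Å (0.04).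

The top of the climb is the next place to look. The transition state comes at 35% of the stretch of the path in which the bonds change, and judged by how far the bond changes have come, the transition state is early. The climb comes out as a barrier of 16.1 kcal/mol in electronic energy above the complex of the two partners at B3LYP-D3(BJ)/def2-SVP in the gas phase. Right beside it belongs a barrier of 17.3 kcal/mol in electronic energy above the complex of the two partners at ωB97M-V/def2-TZVP//B3LYP-D3(BJ)/def2-SVP in the gas phase. As for the shape of the profile, the path has a single stage.

Now the two new bonds, set side by side. At the transition state, C5-C4 and C3-C2 are about equally far along. Taken one at a time, C5-C4 is half changed at 50% of the stretch of the path in which the bonds change, and C3-C2 is half changed at 53% of that stretch.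

Then back to C5-C4 and C3-C2, the two bonds that close the ring. The calculation has it that at 97% of the stretch of the path in which the bonds change the electronic energy at B3LYP-D3(BJ)/def2-SVP in the gas phase is 42.9 kcal/mol below the complex of the two partners, with C5-C4 at 1.61 Å (bond order 0.96), C3-C2 at 1.81 Å (0.88). The point at 97% of that stretch is not the path's end: its energy stands 13.9 kcal/mol above the minimum at the product end of the path. The step has a reaction energy in electronic energy between the minima at the two ends of the path at B3LYP-D3(BJ)/def2-SVP in the gas phase that comes to -56.8 kcal/mol. For steps of this kind the more reliable ωB97M-V/def2-TZVP puts the reaction energy about 8 kcal/mol lower than B3LYP-D3(BJ)/def2-SVP does, which would make it about -65 kcal/mol for this step.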